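Read the groups off the drawing: `C[C:3]#[N+:6][N-:9][C:10](c1ccccc1F)=[C:5](C)[CH3:8]>>C/[CH:3]=[N:6]/[N:9]=[C:10](/c1ccccc1F)[C:5](C)=[CH2:8]`. C3, the nitrile carbon, carries a methyl group and is bound to N6. N6 is bound to N9, and N9 to C10. C10 bears an ortho-fluorophenyl ring and is double-bonded to C5. C5 carries two methyl groups, and one of them is C8, the carbon that holds H8.

As drawn, from left to right, this step is a [1,6] shift of hydrogen from a methyl group, cis to the dipole on the far carbon of the vinyl group, to the nitrile carbon of an N-vinyl nitrile imine, giving an azine. This shift is one of two rival steps of this nitrile imine, and this calculation does not show it to beat the other, ring closure to a 4H-pyrazole.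

Bond bookkeeping from the drawing: one bond forms, H8-C3, and one breaks, H8-C8. Elsewhere, C8-C5 rises to a double bond, C5-C10 drops to a single bond and C10-N9 rises to a double bond. N6-C3 is drawn triple on the left and double on the right.

Note to self on conventions: bond orders are Wiberg bond orders in the IAO basis and charges are IAO charges, at B3LYP-D3(BJ)/def2-SVP.

Open questions. How long are the two bonds to H8 at the saddle point? How far has each come? Where between the two ends of the path does the transition state lie?

The optimised saddle point has 1.40 Å for H8-C3 and 1.32 Å for H8-C8 at the transition state, with a single imaginary frequency of 1232i cm-1. For scale, the ends of the path have H8-C8 measuring 1.11 Å at the reactant end of the path and H8-C3 measuring 1.11 Å at the product end of the path. In bond order, H8-C3 has covered 43% of the way to its product bond order at the transition state, and H8-C8 has covered 45% of the way to its product bond order. H8-C8 and H8-C3 are about equally far along at the transition state. This is a central transition state, and on average the two forming and breaking bonds stand at 44% of their change in bond order at the transition state. The path has a single stage.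

What do the bonds of the chain look like at that point? On the carbon side, the transition state has a bond order of 1.28 for C8-C5 at the transition state, a bond order of 1.42 for C5-C10 and a bond order of 1.28 for C10-N9. On the nitrogen side, it has a bond order of 1.37 for N6-N9 and a bond order of 1.97 for N6-C3.

Does the moving hydrogen carry charge across? The calculation has H8 with a charge of 0.13 e at the reactant end of the path and H8 with a charge of 0.12 e at the transition state.

Now the energies: how high is the climb, and where does the step end? The level is ωB97M-V/def2-TZVP//B3LYP-D3(BJ)/def2-SVP in the gas phase, the energies are given in free energy (harmonic, 1 atm) and a barrier is counted from the minimum at the reactant end of the path, unless something else is named. The climb comes out as a 20.7 kcal/mol barrier in free energy (harmonic, 1 atm) above the minimum at the reactant end of the path at ωB97M-V/def2-TZVP//B3LYP-D3(BJ)/def2-SVP in the gas phase. The step ends with a reaction energy of -27.6 kcal/mol in free energy (harmonic, 1 atm) between the minima at the two ends of the path at ωB97M-V/def2-TZVP//B3LYP-D3(BJ)/def2-SVP in the gas phase.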